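Notes to self: one group swapped, everything else kept. Start from the drawings. The diene `[CH2:6]=[CH:5][C:9](=[CH2:3])OC` carries a methoxy group on C9, and C9 sits between C3 and C5. Its partner is either `[CH2:7]=[CH:1][N+](=O)[O-]`, the nitro member, or `[CH2:7]=[CH:1]C(=O)OC`, the methoxycarbonyl member. In both partners the varied group stands on C1, and C1 is joined to C7 by a double bond. Two bonds form, C6-C7 and C3-C1, and the product is a six-membered ring such as `CO[C:9]1=[CH:5][CH2:6][CH2:7][C@H:1]([N+](=O)[O-])[CH2:3]1`. C5-C9 rises to a double bond, while C6-C5, C9-C3 and C7-C1 each drop to a single bond. The swapped group therefore sits directly on an atom that gains a bond.

The forecaster reasoned that the methoxy group on C9 would push electron density onto C3. The forecaster argued that the barrier should depend mostly on how strongly the group on C1 lowers the acceptor orbital and stabilizes negative charge building up there. The forecaster judged the ester a moderate acceptor blunted by its alkoxy oxygen. The forecaster thought the nitro group a stronger acceptor that would stabilize that charge better. The forecaster assumed that a reaction with this diene would respond strongly to the stronger acceptor. The forecaster concluded that the nitro member would have the lower barrier by a clear gap.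

For every energy below, barriers are counted from the separated molecules; unless something else is named they are given in electronic energy, in the gas phase, at ωB97M-V/def2-TZVP//B3LYP-D3(BJ)/def2-SVP. The blind forecast that the nitro member would have the lower barrier holds: the barrier in electronic energy above the separated molecules at ωB97M-V/def2-TZVP//B3LYP-D3(BJ)/def2-SVP in the gas phase for the nitro member, 16.7 kcal/mol, is lower than that for the methoxycarbonyl member, 19.5 kcal/mol. Now the size of the gap. The blind forecast of 6.0 kcal/mol for the gap by which the nitro member would lie below the other, both barriers taken in electronic energy above the separated molecules at ωB97M-V/def2-TZVP//B3LYP-D3(BJ)/def2-SVP in the gas phase, came out 3.2 kcal/mol too large. In the calculation, the barrier in electronic energy above the separated molecules at ωB97M-V/def2-TZVP//B3LYP-D3(BJ)/def2-SVP in the gas phase of the nitro member lies 2.8 kcal/mol below that of the methoxycarbonyl member.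

Now each transition state in turn. Bookkeeping for this part: charges are IAO charges and bond orders are Wiberg bond orders in the IAO basis, at B3LYP-D3(BJ)/def2-SVP. The transition state is early in both members.

The group stands on C1. The bond to ask about next is C3-C1, the one that closes onto that carbon, and then its partner C6-C7 at the other end of the ring. At the transition state of the nitro member, C3-C1 is less advanced than C6-C7. Setting the two members side by side, the two members are about the same in the share of its change in bond order that C6-C7 has made, the share of its change in bond order that C3-C1 has made, the charge on C6, the charge on C3 and the charge on C7, all at the transition state.

Then the carbon that carries the group: the charge on C1 at the transition state of the nitro member, -0.11 e, is more positive than that at the transition state of the methoxycarbonyl member, -0.19 e.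

Then the end of the step, where the reaction energy in electronic energy between the separate, relaxed molecules of the two sides at ωB97M-V/def2-TZVP//B3LYP-D3(BJ)/def2-SVP in the gas phase for the nitro member, -51.1 kcal/mol, is lower than that for the methoxycarbonyl member, -46.6 kcal/mol.

One more pair of barriers, from the level of the geometries: the barrier in electronic energy above the separated molecules at B3LYP-D3(BJ)/def2-SVP in the gas phase for the nitro member, 8.0 kcal/mol, is lower than that for the methoxycarbonyl member, 11.9 kcal/mol.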